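Start with what you can read straight off the drawing, the groups on and next to the reacting atoms: `C[C:5](C#N)=[N+:6]=[N-:4].COC(=O)[C:3]#[N:7]>>COC(=O)[C:3]1=[N:7][N:4]=[N:6][C@@:5]1(C)C#N`. The step drawn here, read from left to right, is a 1,3-dipolar cycloaddition of a diazo compound to a nitrile.

Which molecule is which? The diazo compound is `C[C:5](C#N)=[N+:6]=[N-:4]`. Its carbon, C5, carries a methyl group and a cyano group and is doubly bonded to N6. N6 bears the formal positive charge and is doubly bonded in turn to the terminal nitrogen, N4, which bears the formal negative charge. The cyano group on C5 stands unchanged on both sides of the arrow, and its atoms carry no labels. The nitrile is `COC(=O)[C:3]#[N:7]`. Its triple bond joins C3 to N7. C3 carries a methyl ester group, attached through the carbonyl carbon, and N7 carries no substituent at all.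

What has to change? Look at the two ends of each partner. Two bonds form: C5-C3 joins the diazo carbon to the nitrile carbon, and N4-N7 joins the terminal nitrogen to the nitrile nitrogen. In the same step, C5-N6 drops to a single bond and C3-N7 drops to a double bond.

And what do you get? The product `COC(=O)[C:3]1=[N:7][N:4]=[N:6][C@@:5]1(C)C#N` holds a new ring of five atoms, made up of C3, N7, N4, N6 and C5, with no formal charge left on any of them. C3 now bears the ester group and a double bond to N7. C5 is now a saturated stereocentre with four different substituents: the methyl group, the cyano group, N6 and C3.

Electronic energies in the gas phase, barriers from the separated molecules; both levels on geometries from B3LYP-D3(BJ)/def2-SVP. At B3LYP-D3(BJ)/def2-SVP this step's barrier is 14.3 kcal/mol, at B3LYP-D3(BJ)/def2-TZVP 17.3 kcal/mol: a move by +3.0 kcal/mol. The 47 steps of its class computed alike show +3.2 kcal/mol in the median for that change, eight of ten between +2.3 kcal/mol and +7.0 kcal/mol: this step lies inside that span. For a next step of this class computed alike: add the class's median to the barrier at B3LYP-D3(BJ)/def2-SVP and allow for 3.8 kcal/mol: in eight of ten or more of these steps the sum lay that near the barrier at B3LYP-D3(BJ)/def2-TZVP. For this step the sum is 17.5 kcal/mol and the barrier at B3LYP-D3(BJ)/def2-TZVP 17.3 kcal/mol: 0.2 kcal/mol apart, within the allowance; without the median added the miss is 3.0 kcal/mol; this step is itself among the 47 steps counted.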